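Look first at the groups on the reacting atoms, as you can read them off the drawing: `COCC[S:1]C.C1CC1[C:3](=[O:2])[O:5][OH:7]>>COCC[S@:1](C)=[O:7].C1CC1[C:3]([OH:2])=[O:5]`. What sits on S1? Two carbon groups and nothing else: a methyl group on one side, and on the other a two-carbon chain that ends in a methoxy group. The ether oxygen of that chain stands two carbons away from S1 and has no bond to it. On its own, the sulfide is `COCCSC`. And the other molecule? It is the peracid `[O:2]=[C:3]([O:5][OH:7])C1CC1`. Here C3 carries a cyclopropyl group, a doubly bonded O2 and a single bond to O5. That cyclopropyl group is a ring of three carbons, the one ring in the drawing. O5 is tied to O7, and O7 carries H7. What else is on O7? Nothing: its two neighbours are O5 and H7.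

The step drawn here, read from left to right, is an oxidation of a sulfide or thiophene at sulfur by a peracid.

Which bonds have to change? Start at sulfur. S1-O7 forms, and S1, which had two neighbours, ends up with three: the methyl carbon, the chain carbon and O7. That gives the sulfoxide `COCC[S@:1](C)=[O:7]`, drawn with one definite configuration at S1. Now turn to O7, which has to give up its old neighbours. O7-O5 breaks, and O7-H7 breaks. Where does H7 go? It stays on the peracid's side: H7-O2 forms, on the oxygen that was drawn doubly bonded. What about the two oxygens on C3? They swap roles: C3-O2 drops to a single bond, and O5-C3 rises to a double bond. The result is the carboxylic acid `[O:5]=[C:3]([OH:2])C1CC1`, with the cyclopropyl group still on C3. Now count what you have: two bonds form, two bonds break, and two change their order, all in the same step. The methyl group, the methoxy chain and the ring come through as drawn, and every one of the six changes lies among S1, O7, O5, C3, O2 and H7.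

A bond's progress is the share made of its change in Wiberg bond order from end to end of the path; the energies, electronic, in the gas phase, at B3LYP-D3(BJ)/def2-SVP, count from the complex of the two partners. 13.4 kcal/mol up to the saddle point, -40.6 kcal/mol from end to end of the path. The saddle point has S1-O7 at 2.21 Å (bond order 0.41), H7-O2 at 1.72 Å (bond order 0.12), O7-H7 at 1.00 Å (bond order 0.74) and O7-O5 at 1.80 Å (bond order 0.54). 24%: so far, on the mean, the four forming and breaking bonds have come at the saddle point; over 74 steps of the class, computed alike, the median is 26%, and the middle eight tenths run from 22% to 32%: this step lies inside that span. Of these steps the half with a reaction energy of -41.7 kcal/mol or under has its saddle points at a median of 24%, the other half at 28%: in this class the bonds have come less far at the saddle points of the more downhill steps; this step is of the less downhill half. Beside two other classes computed alike, from the most downhill on, each with its median reaction energy and the median of how far the bonds have come at its saddle points: this step's own class, 74 steps: -41.7 kcal/mol, 26%; 32 steps of the kind a Diels-Alder reaction of a 2-pyrone with an alkene: -13.6 kcal/mol, 40%; 34 steps of the kind a [2,3]-sigmatropic rearrangement of a propargylic sulfenate to an allenyl sulfoxide: +4.2 kcal/mol, 50%. On a next step of this step's class allow for 6 points to either side of the class's median: eight of ten or more of its steps lie within that; less far the more downhill that next step is. A basis as small as def2-SVP describes oxidised sulfur poorly. With the geometries unchanged, a better level, ωB97M-V/def2-TZVP, gives this step a reaction energy of -51.8 kcal/mol. At ωB97M-V/def2-TZVP the median reaction energy for this step's class would be about -52 kcal/mol in place of -41.7 kcal/mol. At ωB97M-V/def2-TZVP the median reaction energy for the Diels-Alder reaction of a 2-pyrone with an alkene would be about -21 kcal/mol in place of -13.6 kcal/mol. At ωB97M-V/def2-TZVP the median reaction energy for the [2,3]-sigmatropic rearrangement of a propargylic sulfenate to an allenyl sulfoxide would be about -4 kcal/mol in place of +4.2 kcal/mol, so over half of the steps counted for it are downhill, not uphill.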